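`[N-:2]=[N+:7]=[O:4].C[C:6](C)=[CH:5][N+](=O)[O-]>>C[C:6]1(C)[N:2]=[N:7][O:4][C@@H:5]1[N+](=O)[O-]`

`[N-:2]=[N+:7]=[O:4].COC[CH:5]=[C:6](C)C>>COC[C@@H:5]1[O:4][N:7]=[N:2][C:6]1(C)C`

The pair shown is made of two reactions of a single class: each time, from left to right as drawn, a 1,3-dipolar cycloaddition of nitrous oxide to an alkene.

The one change between the two drawings is the group on C5: a nitro group in the nitro member, a methoxymethyl group in the methoxymethyl member. On the left-hand side of each reaction stand two separate molecules: nitrous oxide, the open chain N2, N7, O4, and an alkene with a double bond between C5 and C6, where C6 carries two methyl groups and C5 carries one hydrogen and the changed group. On the right-hand side stands one molecule with a five-membered ring made of O4, N7, N2, C6 and C5. In both members O4-C5 forms and N2-C6 forms, two new bonds. C5-C6 drops to a single bond, and O4-N7 drops to a single bond. N2 and N7 carry formal charges on the left-hand side and none on the right-hand side. The changed group sits directly on C5, an atom whose bonds change, and it stays there on both sides; on the right-hand side C5 is the ring carbon between O4 and C6. In the nitro member the group's nitrogen is the atom bonded to C5. In the methoxymethyl member a methylene carbon is bonded to C5, and the ether oxygen sits on that methylene, one atom away from C5.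

Which member has the lower, that is the more negative, reaction energy is said only for differences above 1.0 kcal/mol; only the level changes; the reaction energies stay electronic and in the gas phase; either member's reaction energy is a difference between the separate, relaxed molecules of the two sides: right-hand side less left-hand side; the structures of reactants and products were optimised once, at B3LYP-D3(BJ)/def2-SVP, and both levels use them.

At B3LYP-D3(BJ)/def2-SVP the nitro member shows a reaction energy of -7.1 kcal/mol, the methoxymethyl member one of -10.6 kcal/mol: a difference of 3.5 kcal/mol, and the methoxymethyl member lies lower.

The reaction energies at B3LYP-D3(BJ)/def2-TZVP are -3.5 kcal/mol (the nitro member) and -5.9 kcal/mol (the methoxymethyl member); the difference comes to 2.4 kcal/mol, and the lower value belongs to the methoxymethyl member.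

On paper, the methoxymethyl member's reaction forwards and the nitro member's backwards add up to an exchange, whose energy is the methoxymethyl member's reaction energy less the nitro member's.

Putting B3LYP-D3(BJ)/def2-TZVP in place of B3LYP-D3(BJ)/def2-SVP shifts the nitro member's reaction energy by +3.6 kcal/mol and the methoxymethyl member's by +4.7 kcal/mol; the difference was -3.5 kcal/mol and becomes -2.4 kcal/mol: a change of 1.1 kcal/mol.

The count for this class covers 245 pairs built from 216 reactions: signs aside, the median is 3.9 kcal/mol for a reaction energy's shift and 0.4 kcal/mol for a difference's change, and 0.8 kcal/mol bounds the change in eight pairs out of ten; for the 179 pairs that can be ranked at B3LYP-D3(BJ)/def2-SVP, the ranking at B3LYP-D3(BJ)/def2-TZVP is the same in 162, reversed in none and too close to call in 17; the pairs counted for the class include this pair.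

For one more pair from the class, take the difference as it stands at B3LYP-D3(BJ)/def2-SVP and use that value at B3LYP-D3(BJ)/def2-TZVP: eight pairs out of ten stay within 0.8 kcal/mol; the lower member stays the lower in 162 of 179 pairs that can be ranked; single reaction energies are shifted at least twice as much, 3.9 kcal/mol against 0.4 kcal/mol in the median; the 0.8 kcal/mol reflects how the differences scatter, not how accurate either level is.

Held against that rule, this pair's difference changes by 1.1 kcal/mol, outside the rule's 0.8 kcal/mol; and the methoxymethyl member keeps the lower reaction energy from B3LYP-D3(BJ)/def2-SVP to B3LYP-D3(BJ)/def2-TZVP.

How often such an estimate holds was counted on some computed cases of the class; for further cases it may hold less often.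

The reaction energies are better taken from ωB97M-V/def2-TZVP, which on the same geometries gives -13.3 kcal/mol for the nitro member and -15.4 kcal/mol for the methoxymethyl member.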